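`C[CH:2]=[N+:6]=[N-:4].CO[C:3]#[CH:1]`

On the diazo carbon C2 of `C[CH:2]=[N+:6]=[N-:4]` you see a methyl group, and on C2 of `C[Si](C)(C)C=[N+]=[N-]` you see a trimethylsilyl group. The partner in both cases is `[CH:1]#[C:3]OC`, whose C3 carries a methoxy group and whose C1 carries a hydrogen. The whole change, with its labels, is `C[CH:2]=[N+:6]=[N-:4].CO[C:3]#[CH:1]>>CO[C:3]1=[CH:1][N:4]=[N:6][C@@H:2]1C`, and the trimethylsilyl member is drawn the same way. Two bonds form, C2-C3 and N4-C1, and a five-membered ring closes. What has been changed, then? One group, and it sits directly on an atom that gains a bond.

What would you predict from the structures alone? The forecaster expected the alkyne to be a poor partner, and it reasoned that the pairing would rest on how nucleophilic C2 was. It reasoned that a methyl group would push electron density onto C2. It thought that silicon would stabilise negative character on the neighbouring carbon and would make C2 a weaker nucleophile. The forecaster argued that the trimethylsilyl group would suffer extra repulsion from the methoxy group on C3. The forecaster concluded that the methyl member would have the lower barrier, and it guessed the size of the gap as well.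

Unless something else is named, an energy here is an electronic energy at ωB97M-V/def2-TZVP on geometries from B3LYP-D3(BJ)/def2-SVP in the gas phase and a barrier is counted from the separated molecules. The blind forecast that the methyl member would have the lower barrier holds: the barrier in electronic energy above the separated molecules at ωB97M-V/def2-TZVP//B3LYP-D3(BJ)/def2-SVP in the gas phase for the trimethylsilyl member, 15.3 kcal/mol, is higher than that for the methyl member, 12.1 kcal/mol. On the size of the separation, the blind forecast of 3.0 kcal/mol for the gap by which the methyl member would lie below the other, both barriers taken in electronic energy above the separated molecules at ωB97M-V/def2-TZVP//B3LYP-D3(BJ)/def2-SVP in the gas phase, came out 0.2 kcal/mol too small, which counts as a hit.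

What does the group on C2 do to the barrier, then? Read from one member to the other, the barrier in electronic energy above the separated molecules at ωB97M-V/def2-TZVP//B3LYP-D3(BJ)/def2-SVP in the gas phase of the trimethylsilyl member lies 3.2 kcal/mol above that of the methyl member. A second pair of barriers is worth your attention too: the barrier in electronic energy above the separated molecules at B3LYP-D3(BJ)/def2-SVP in the gas phase for the trimethylsilyl member, 11.1 kcal/mol, is higher than that for the methyl member, 9.3 kcal/mol. And where does the step end? Both members close the ring, and the reaction energy in electronic energy between the separate, relaxed molecules of the two sides at ωB97M-V/def2-TZVP//B3LYP-D3(BJ)/def2-SVP in the gas phase for the trimethylsilyl member, -66.0 kcal/mol, is higher than that for the methyl member, -68.5 kcal/mol.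

Now you look inside the saddle points. One convention comes with them: charges are IAO charges and bond orders are Wiberg bond orders in the IAO basis, at B3LYP-D3(BJ)/def2-SVP. The transition state is early in both members.

The group sits on C2. The bond to ask about next is C2-C3. The saddle point of the methyl member shows 2.20 Å for C2-C3 and 2.48 Å for N4-C1 at the transition state of the methyl member, and that of the trimethylsilyl member shows 2.18 Å for C2-C3 and 2.40 Å for N4-C1 at the transition state of the trimethylsilyl member. Several quantities can be dealt with at once: the two members are about the same in the C2-C3 distance, the charge on N4, the charge on C3 and the charge on C1, all at the transition state. What about the atom that carries the group? At C2, the charge on C2 at the transition state of the methyl member, -0.13 e, is more positive than that at the transition state of the trimethylsilyl member, -0.42 e. Turn now to the other new bond, where N4-C1 at the transition state of the trimethylsilyl member, 2.40 Å, is shorter than that bond at the transition state of the methyl member, 2.48 Å.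

Does the N4-C1 distance at the transition state go along with the barrier?

In this pair the lower barrier in electronic energy above the separated molecules at ωB97M-V/def2-TZVP//B3LYP-D3(BJ)/def2-SVP in the gas phase goes with the longer N4-C1 distance at the transition state.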